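Notes to self. Bonds to make in `CC(=O)/[CH:2]=[CH:7]/[CH:5]=[CH2:3].c1cc(C[CH:1]=[O:6])co1>>CC(=O)[C@H:2]1[CH:7]=[CH:5][CH2:3][O:6][C@H:1]1Cc1ccoc1`: C2-C1 and C3-O6. Nothing is lost outright as drawn. C2-C7 drops to a single bond, C5-C3 drops to a single bond, C1-O6 drops to a single bond, and C7-C5 rises to a double bond.

Reading the left side: C2 carries the acetyl group and stands at one end of the carbon chain C2, C7, C5, C3, with C3 as the methylene end. C1 is the aldehyde carbon and O6 its oxygen; a methylene link joins C1 to the furan ring, which stays as it is in the drawing. On the right, C2, C7, C5, C3, O6 and C1 make up a six-membered ring, with stereocentres at C1 and C2.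

As drawn, from left to right, this step is a hetero-Diels-Alder reaction of a diene with a heterodienophile.

In the calculation the transition state is endo, with the acetyl carbonyl group s-cis to the C2-C7 double bond, and its reacting atoms form a ring of six atoms. That saddle point and the minima on both sides were optimised at B3LYP-D3(BJ)/def2-SVP in gas phase; each other level below is a single point on those geometries.

Open questions: how high is the barrier at the level of the optimisation, and what is the reaction energy there? How far do both numbers move when the basis set changes, and how far when the functional changes?

Unless something else is named, barriers are counted from the separated molecules and given in electronic energy, in the gas phase, at B3LYP-D3(BJ)/def2-SVP. To start, the calculation gives a 16.9 kcal/mol barrier in electronic energy above the separated molecules at B3LYP-D3(BJ)/def2-SVP in the gas phase. Across the whole step it has a reaction energy that comes to -24.5 kcal/mol in electronic energy between the separate, relaxed molecules of the two sides at B3LYP-D3(BJ)/def2-SVP in the gas phase.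

One basis set after another: keep the functional and take B3LYP-D3(BJ)/def2-TZVP. The saddle point now stands at a 21.4 kcal/mol barrier in electronic energy above the separated molecules at B3LYP-D3(BJ)/def2-TZVP//B3LYP-D3(BJ)/def2-SVP in the gas phase. From B3LYP-D3(BJ)/def2-SVP to B3LYP-D3(BJ)/def2-TZVP//B3LYP-D3(BJ)/def2-SVP the barrier, counted from the separated molecules, rises by 4.5 kcal/mol; both barriers are in electronic energy in the gas phase. For the step as a whole, this single point has a reaction energy that comes to -16.9 kcal/mol in electronic energy between the separate, relaxed molecules of the two sides at B3LYP-D3(BJ)/def2-TZVP//B3LYP-D3(BJ)/def2-SVP in the gas phase.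

Now one functional after another, with PBE0-D3(BJ)/def2-SVP as the next level. Here the computed saddle point comes out at a 15.4 kcal/mol barrier in electronic energy above the separated molecules at PBE0-D3(BJ)/def2-SVP//B3LYP-D3(BJ)/def2-SVP in the gas phase. Across the step, the entry is a reaction energy that comes to -32.8 kcal/mol in electronic energy between the separate, relaxed molecules of the two sides at PBE0-D3(BJ)/def2-SVP//B3LYP-D3(BJ)/def2-SVP in the gas phase. From B3LYP-D3(BJ)/def2-SVP to PBE0-D3(BJ)/def2-SVP//B3LYP-D3(BJ)/def2-SVP the barrier, counted from the separated molecules, falls by 1.5 kcal/mol; both barriers are in electronic energy in the gas phase. Outside that comparison, ωB97M-V/def2-TZVP, which benchmarks usually find more accurate, gives this step a barrier of 22.7 kcal/mol and a reaction energy of -25.8 kcal/mol on the same geometries.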